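In `CO/[CH:6]=[CH:3]/[CH:8]=[CH2:5]` a methoxy group sits on C6, at one end of the chain C6, C3, C8, C5, and the other end, C5, is a bare methylene. In `CC[C:2]#[C:9]C(=O)C(F)(F)F` the triple bond C9-C2 carries an ethyl group on C2 and a trifluoroacetyl group on C9. The reaction as drawn is `CO/[CH:6]=[CH:3]/[CH:8]=[CH2:5].CC[C:2]#[C:9]C(=O)C(F)(F)F>>CC[C:2]1=[C:9](C(=O)C(F)(F)F)[CH2:5][CH:8]=[CH:3][C@H:6]1OC`. C5-C9 and C6-C2 form, C8-C3 rises to a double bond, C9-C2 drops from a triple to a double bond, and C5-C8 and C3-C6 each drop to a single bond. The product holds a six-membered ring. As drawn, from left to right, this step is a Diels-Alder reaction with an alkyne as the dienophile. Turning an acyl group about its bond to the alkyne carbon can give more than one saddle point, and only one of them is given here, so its barrier is not shown to be the lowest; a check of eight reactions of amide, aldehyde, trifluoromethyl ketone and diester alkynes (b3lyp-d3bj with def2-svp, up to five starts each) found two to four, the two lowest about the same in height on six, close on two.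

From the structures one would expect an electron-rich diene and a strongly electron-poor alkyne. The forecaster reasoned that the methoxy group would raise the diene's highest occupied orbital and that the trifluoroacetyl group would lower the alkyne's lowest unoccupied orbital. The forecaster argued that this pairing would bring the barrier below that of an unactivated diene and alkyne. The forecaster thought that bending the linear alkyne would cost energy and that the ethyl group on C2 would add a penalty. For the overall energy change, the forecaster reasoned that the step would trade two pi bonds for two sigma bonds. The step should also relieve the high-energy triple bond and keep the remaining double bond in conjugation with the ketone, so the reaction should be strongly exothermic.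

Heights now need a convention: unless something else is named, an energy here is an electronic energy at ωB97M-V/def2-TZVP on geometries from B3LYP-D3(BJ)/def2-SVP in the gas phase and a barrier is counted from the separated molecules. The calculation arrives at an 18.8 kcal/mol barrier at ωB97M-V/def2-TZVP//B3LYP-D3(BJ)/def2-SVP in the gas phase, in electronic energy, above the separated molecules. The blind forecast of 16.0 kcal/mol for the barrier in electronic energy above the separated molecules at ωB97M-V/def2-TZVP//B3LYP-D3(BJ)/def2-SVP in the gas phase came out 2.8 kcal/mol too low.

The two partners also form a complex at the reactant end of the path, and that minimum offers a second starting point. Measured from there, the saddle point stands at a 21.1 kcal/mol barrier at ωB97M-V/def2-TZVP//B3LYP-D3(BJ)/def2-SVP in the gas phase, in electronic energy, above the complex of the two partners. The distance between the two zeros can be stated as well: counted from the complex of the two partners the barrier in electronic energy at B3LYP-D3(BJ)/def2-SVP in the gas phase is 5.1 kcal/mol higher than counted from the separated molecules. The depth of the complex is no sharp number here: in a double-zeta basis close partners borrow each other's basis functions, and that lowers both the complex and the transition state by a few kcal/mol against the separated molecules.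

The method is the next thing to vary, on fixed structures. Keeping the structures of the saddle point and of the minima on both sides as B3LYP-D3(BJ)/def2-SVP gave them, the barrier in electronic energy above the separated molecules in the gas phase is 12.1 kcal/mol at B3LYP-D3(BJ)/def2-SVP, 11.3 kcal/mol at B3LYP-D3(BJ)/6-31G(d), 10.7 kcal/mol at PBE0-D3(BJ)/def2-SVP, 18.6 kcal/mol at ωB97X-D/6-311+G(d,p) and 18.8 kcal/mol at ωB97M-V/def2-TZVP. Three comparisons start from the level of the geometries. For the first, going from B3LYP-D3(BJ)/def2-SVP to B3LYP-D3(BJ)/6-31G(d)//B3LYP-D3(BJ)/def2-SVP, in electronic energy in the gas phase, moves the barrier, counted from the separated molecules, by 0.8 kcal/mol: the two values count as about the same. For the second, going from B3LYP-D3(BJ)/def2-SVP to PBE0-D3(BJ)/def2-SVP//B3LYP-D3(BJ)/def2-SVP, in electronic energy in the gas phase, lowers the barrier, counted from the separated molecules, by 1.4 kcal/mol. For the third, going from B3LYP-D3(BJ)/def2-SVP to ωB97X-D/6-311+G(d,p)//B3LYP-D3(BJ)/def2-SVP, in electronic energy in the gas phase, raises the barrier, counted from the separated molecules, by 6.5 kcal/mol.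

Four continuum calculations close the survey of the climb. In the first, going from the gas phase to a conductor-like polarizable continuum model of acetonitrile at B3LYP-D3(BJ)/def2-SVP, in electronic energy, moves the barrier, counted from the separated molecules, by 0.1 kcal/mol: the two values count as about the same. In the second, going from the gas phase to the SMD (solvation model based on density) continuum model of acetonitrile at B3LYP-D3(BJ)/def2-SVP, in electronic energy, moves the barrier, counted from the separated molecules, by 0.0 kcal/mol: the two values count as about the same. In the third, going from the gas phase to a conductor-like polarizable continuum model of toluene at B3LYP-D3(BJ)/def2-SVP, in electronic energy, moves the barrier, counted from the separated molecules, by 0.1 kcal/mol: the two values count as about the same. In the fourth, going from the gas phase to the SMD (solvation model based on density) continuum model of toluene at B3LYP-D3(BJ)/def2-SVP, in electronic energy, moves the barrier, counted from the separated molecules, by 0.5 kcal/mol: the two values count as about the same.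

The step leads to `CCC1=C(C(=O)C(F)(F)F)CC=C[C@H]1OC`. The calculation reaches a -56.8 kcal/mol reaction energy at ωB97M-V/def2-TZVP//B3LYP-D3(BJ)/def2-SVP in the gas phase, in electronic energy, between the separate, relaxed molecules of the two sides. The blind forecast of -45.0 kcal/mol for the reaction energy in electronic energy between the separate, relaxed molecules of the two sides at ωB97M-V/def2-TZVP//B3LYP-D3(BJ)/def2-SVP in the gas phase came out 11.8 kcal/mol too high. The path itself has a -54.6 kcal/mol reaction energy at ωB97M-V/def2-TZVP//B3LYP-D3(BJ)/def2-SVP in the gas phase, in electronic energy, between the minima at the two ends of the path. The geometry's own method has a -53.1 kcal/mol reaction energy at B3LYP-D3(BJ)/def2-SVP in the gas phase, in electronic energy, between the minima at the two ends of the path.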